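`[H]/N=N/[C:5](=[N:9]\[H])[CH:2](C)[C:8](=O)[NH2:3]`

On seeing the structures, the forecaster pictured a ring of six atoms, N9, C5, C2, C8, N3 and H3, through which everything would pass at once. What the drawing itself shows is plain enough. The reactant `[H]/N=N/[C:5](=[N:9]\[H])[CH:2](C)[C:8](=O)[NH2:3]` carries an amide group on C2 and an imine nitrogen, N9, on the neighbouring C5. On the way to `[H]/N=N/[C:5]([NH2:9])=[CH:2]/C` and `O=[C:8]=[NH:3]`, H3 leaves the amide nitrogen, so that N3-H3 breaks and N9-H3 forms, while C2-C8 breaks and sets the small fragment free.

How high should the climb be? The forecaster reasoned that two bonds have to be given up, and it thought that the new bond to hydrogen and the growing double-bond character would repay only part of that cost at the top. It reasoned that the azo group on C5 would spread out the incipient double bond and that the carbonyl group on C8 would steady the departing fragment. The barrier was therefore expected to lie somewhat under that of a hydrocarbon analogue.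

Where should the atoms stand at the top? The forecaster thought that the carbon-carbon cleavage would run slightly ahead of the hydrogen transfer, so the breaking bond should be stretched yet not severed. The hydrogen was expected to sit close to midway between its two nitrogens. Since both products seemed stabilised to the forecaster, the transition state should be central.

What has to be known before any of this can be weighed? To begin with, where H3 is at the saddle point. The calculation gives N9-H3 measuring 1.06 Å at the transition state, next to N3-H3 measuring 1.77 Å. On the forming bond: the forecast of 1.35 Å for N9-H3 is 0.29 Å longer than the calculated value.

The next question concerns the carbon-carbon bond. The calculation starts from C2-C8 measuring 1.54 Å at the reactant end of the path and arrives at C2-C8 measuring 1.86 Å at the transition state. On this length: the forecast of 2.10 Å for C2-C8 is 0.24 Å longer than the calculated value.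

Which motion carries the system over the top? The saddle point has a single imaginary frequency of 330i cm-1. Within that mode, of the stretching of the three forming and breaking bonds in the imaginary mode, C2-C8 makes up 58%, and of the stretching of the three forming and breaking bonds in the imaginary mode, N9-H3 makes up 3%.

Now the energy, for which a convention is needed: the level is M06-2X/def2-TZVP//B3LYP-D3(BJ)/def2-SVP in the gas phase and the energies are given in electronic energy, unless something else is named; a barrier is counted from the minimum at the reactant end of the path. The calculation gives a barrier of 37.9 kcal/mol in electronic energy above the minimum at the reactant end of the path at M06-2X/def2-TZVP//B3LYP-D3(BJ)/def2-SVP in the gas phase. On the height of the climb: the blind forecast of 37.0 kcal/mol for the barrier in electronic energy above the minimum at the reactant end of the path at M06-2X/def2-TZVP//B3LYP-D3(BJ)/def2-SVP in the gas phase lies 0.9 kcal/mol under the calculated value and counts as a hit.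

Lengths alone do not tell how far each bond has come, and a second convention is needed for that: by bond order is meant the Wiberg bond order in the IAO basis, by charge the IAO charge, at B3LYP-D3(BJ)/def2-SVP. By this count N9-H3 has made 83% of its change in bond order at the transition state, and N3-H3 has made 85% of its change in bond order. For the carbon-carbon bond, C2-C8 has made 44% of its change in bond order. As for the sequence, along the path C2-C8 lags behind N9-H3. The forecast that the carbon-carbon cleavage would run slightly ahead of the hydrogen transfer does not hold. Over all three, the three forming and breaking bonds have made 70% of their change in bond order on average at the transition state. On the position of the saddle point along the path: the blind forecast that the transition state would be central does not hold: the transition state is late.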